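Which bonds have to be made and broken in `O=C[C@@H:8]1[CH:7]=[N:6][CH2:9]1>>O=C/[CH:8]=[CH:7]\[N:6]=[CH2:9]`? Read the labels with me. C8-C9 breaks. C8-C7 rises to a double bond, N6-C9 rises to a double bond, and C7-N6 drops to a single bond. Is any new bond made between atoms that were apart? No: count them and you find one bond broken and three bonds changing order. On the left you have a four-membered ring of C8, C7, N6 and C9, with the aldehyde group on C8. On the right the ring is gone, and you have an open chain running from the aldehyde group through C8, C7 and N6 to the methylene end at C9. As drawn, from left to right, this step is a four-electron ring opening of a 1-azetine.

Where does the calculation come in? The saddle point and the minima on both sides were optimised at B3LYP-D3(BJ)/def2-SVP, and that is the geometry's own level. Every other level you meet today is a single point on those geometries. Three questions lie open for you. How high is the barrier at each level? What is the reaction energy at each? And how far does each barrier stand from the one at the geometry's own level?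

Unless something else is named, an energy here is an electronic energy at B3LYP-D3(BJ)/def2-SVP in the gas phase, and a barrier is counted from the reactant at its lowest located minimum. Start with the geometry's own level, where the calculation finds a barrier of 25.1 kcal/mol in electronic energy above the reactant at its lowest located minimum at B3LYP-D3(BJ)/def2-SVP in the gas phase. Now take the first single point, and you get a barrier of 25.7 kcal/mol in electronic energy above the reactant at its lowest located minimum at B3LYP/6-31G(d)//B3LYP-D3(BJ)/def2-SVP in the gas phase. Keep that basis set and swap in another functional, and the step shows a barrier of 29.4 kcal/mol in electronic energy above the reactant at its lowest located minimum at M06-2X/6-31G(d)//B3LYP-D3(BJ)/def2-SVP in the gas phase. Now keep that functional and swap the basis set: the third single point comes with a barrier of 28.3 kcal/mol in electronic energy above the reactant at its lowest located minimum at M06-2X/def2-TZVP//B3LYP-D3(BJ)/def2-SVP in the gas phase.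

What about the other side of the barrier? How does the open chain stand against the ring? Take the levels in the same order. The geometry's own level brings a reaction energy in electronic energy between the separate, relaxed molecules of the two sides at B3LYP-D3(BJ)/def2-SVP in the gas phase that comes to -11.9 kcal/mol. The first single point comes with a reaction energy in electronic energy between the separate, relaxed molecules of the two sides at B3LYP/6-31G(d)//B3LYP-D3(BJ)/def2-SVP in the gas phase that comes to -10.5 kcal/mol. With the functional swapped, the step has a reaction energy in electronic energy between the separate, relaxed molecules of the two sides at M06-2X/6-31G(d)//B3LYP-D3(BJ)/def2-SVP in the gas phase that comes to -6.0 kcal/mol. And with the basis set swapped as well, the calculation arrives at a reaction energy in electronic energy between the separate, relaxed molecules of the two sides at M06-2X/def2-TZVP//B3LYP-D3(BJ)/def2-SVP in the gas phase that comes to -7.7 kcal/mol.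

Back to the barriers, then, and to the distance between levels. Go through the single points once more, in the same order. Set against B3LYP-D3(BJ)/def2-SVP, B3LYP/6-31G(d)//B3LYP-D3(BJ)/def2-SVP moves the barrier, counted from the reactant at its lowest located minimum, by 0.6 kcal/mol, which counts as about the same, both in electronic energy in the gas phase. Turn to the second single point: set against B3LYP-D3(BJ)/def2-SVP, M06-2X/6-31G(d)//B3LYP-D3(BJ)/def2-SVP raises the barrier, counted from the reactant at its lowest located minimum, by 4.3 kcal/mol, both in electronic energy in the gas phase. And for the third, set against B3LYP-D3(BJ)/def2-SVP, M06-2X/def2-TZVP//B3LYP-D3(BJ)/def2-SVP raises the barrier, counted from the reactant at its lowest located minimum, by 3.2 kcal/mol, both in electronic energy in the gas phase.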